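In `c1coc(/[CH:2]=[CH:5]/[CH:8]=[CH2:6])c1` a furan ring sits on C2, at one end of the chain C2, C5, C8, C6, and the other end, C6, is a methylene end that carries no substituent. In `N#C[C:9](C#N)=[CH2:7]` two cyano groups sit on C9, and the neighbouring atom C7 is a methylene end. The drawn product is `N#C[C:9]1(C#N)[CH2:6][CH:8]=[CH:5][C@H:2](c2ccco2)[CH2:7]1`.

As drawn, from left to right, this step is a Diels-Alder reaction.

Which bonds change? C6-C9 and C2-C7 are the two new bonds. C6 therefore ends up joined to the carbon with the two cyano groups, and C7 to the carbon with the furan ring. The product as drawn holds a ring of six carbons: C2, C5, C8, C6, C9 and C7. Inside the old chain, C8-C5 rises to a double bond, C6-C8 drops to a single bond and C5-C2 drops to a single bond. In the other partner, C9-C7 drops to a single bond.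

Where was the saddle point found? It and the minima on both sides were optimised at B3LYP-D3(BJ)/def2-SVP, and every further level in this account is a single point on those geometries. At the saddle point the reacting atoms form a ring of six atoms.

How high is the barrier at the level of the geometry? Here the level is B3LYP-D3(BJ)/def2-SVP in the gas phase, energies are told in electronic energy and a barrier is measured from the separated molecules, save where something else is named. The calculation finds a barrier that comes to 10.4 kcal/mol above the separated molecules, in electronic energy at B3LYP-D3(BJ)/def2-SVP in the gas phase. What lies between the two sides of the step? Here the answer is a reaction energy that comes to -36.2 kcal/mol between the separate, relaxed molecules of the two sides, in electronic energy at B3LYP-D3(BJ)/def2-SVP in the gas phase.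

What number comes out when the basis set is changed, with B3LYP-D3(BJ)/6-31G(d)? On those geometries the result is a barrier that comes to 9.3 kcal/mol above the separated molecules, in electronic energy at B3LYP-D3(BJ)/6-31G(d)//B3LYP-D3(BJ)/def2-SVP in the gas phase. For the two sides of the step, the corresponding entry is a reaction energy that comes to -36.4 kcal/mol between the separate, relaxed molecules of the two sides, in electronic energy at B3LYP-D3(BJ)/6-31G(d)//B3LYP-D3(BJ)/def2-SVP in the gas phase.

What comes out with ωB97M-V/def2-TZVP, where both the method and the basis set are new? On the same geometries the calculation yields a barrier that comes to 14.9 kcal/mol above the separated molecules, in electronic energy at ωB97M-V/def2-TZVP//B3LYP-D3(BJ)/def2-SVP in the gas phase. How large is the shift in the barrier? Set against B3LYP-D3(BJ)/def2-SVP, ωB97M-V/def2-TZVP//B3LYP-D3(BJ)/def2-SVP raises the barrier, counted from the separated molecules, by 4.5 kcal/mol; both barriers are in electronic energy in the gas phase. The two sides of the step then stand at a reaction energy that comes to -42.7 kcal/mol between the separate, relaxed molecules of the two sides, in electronic energy at ωB97M-V/def2-TZVP//B3LYP-D3(BJ)/def2-SVP in the gas phase.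

One level remains, ωB97X-D/6-311+G(d,p); what does it give? The calculation arrives at a barrier that comes to 14.1 kcal/mol above the separated molecules, in electronic energy at ωB97X-D/6-311+G(d,p)//B3LYP-D3(BJ)/def2-SVP in the gas phase. And the shift in the barrier here? Set against B3LYP-D3(BJ)/def2-SVP, ωB97X-D/6-311+G(d,p)//B3LYP-D3(BJ)/def2-SVP raises the barrier, counted from the separated molecules, by 3.7 kcal/mol; both barriers are in electronic energy in the gas phase. For the two sides of the step, the last entry is a reaction energy that comes to -42.6 kcal/mol between the separate, relaxed molecules of the two sides, in electronic energy at ωB97X-D/6-311+G(d,p)//B3LYP-D3(BJ)/def2-SVP in the gas phase.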